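The question is how high the barrier of the step `FC(F)[C:9](=[O:8])[CH2:7][B:3]1OCCCO1>>FC(F)[C:9]([O:8][B:3]1OCCCO1)=[CH2:7]` is, and what that number depends on.

C7 is a methylene carbon that carries the boron atom B3 and stands next to the carbonyl carbon C9. C9 bears O8 and a difluoromethyl group. The boron-bearing ring of the drawing has six members, two of them oxygen atoms. Reading from left to right, the B3-O8 bond forms and the B3-C7 bond breaks, while C7-C9 rises to a double bond and C9-O8 drops to a single bond. The step drawn here, read from left to right, is a 1,3-shift of boron from carbon to oxygen in an alpha-boryl ketone.

The forecaster reasoned that the two ring oxygen atoms would donate into the empty orbital on boron. It reasoned that this would damp the Lewis acidity of boron and make coordination by O8 less favorable. The forecaster argued that the difluoromethyl group would pull electron density from the carbonyl and leave O8 less basic. The barrier should be raised by both effects. The forecaster judged the new boron-oxygen bond to be very strong, with further stabilization from oxygen lone-pair donation into boron. It expected this gain to outweigh the cost of losing the carbonyl pi bond. The step should therefore release energy.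

Before any figure, note that unless something else is named, an energy here is an electronic energy at ωB97M-V/def2-TZVP on geometries from B3LYP-D3(BJ)/def2-SVP in the gas phase and a barrier is counted from the reactant at its lowest located minimum. The step has a barrier that comes to 33.2 kcal/mol in electronic energy above the reactant at its lowest located minimum at ωB97M-V/def2-TZVP//B3LYP-D3(BJ)/def2-SVP in the gas phase. The blind forecast of 28.0 kcal/mol for the barrier in electronic energy above the reactant at its lowest located minimum at ωB97M-V/def2-TZVP//B3LYP-D3(BJ)/def2-SVP in the gas phase came out 5.2 kcal/mol too low.

The next matter is the starting point of the count. The path itself begins at a minimum, and this gives a second zero for the same saddle point. From there the calculation reaches a barrier that comes to 31.8 kcal/mol in electronic energy above the minimum at the reactant end of the path at ωB97M-V/def2-TZVP//B3LYP-D3(BJ)/def2-SVP in the gas phase.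

The level of theory comes next, with the geometries kept as they are. One set of structures, the saddle point and the minima on both sides as optimised at B3LYP-D3(BJ)/def2-SVP, gives a barrier in electronic energy above the reactant at its lowest located minimum in the gas phase of 35.0 kcal/mol at B3LYP-D3(BJ)/def2-SVP, 33.2 kcal/mol at M06-2X/6-31G(d), 32.5 kcal/mol at PBE0-D3(BJ)/def2-TZVP, 36.7 kcal/mol at ωB97X-D/6-311+G(d,p) and 33.2 kcal/mol at ωB97M-V/def2-TZVP. Each entry can also be read as a shift from the level that supplied the geometries. In the first such comparison, going from B3LYP-D3(BJ)/def2-SVP to M06-2X/6-31G(d)//B3LYP-D3(BJ)/def2-SVP, in electronic energy in the gas phase, lowers the barrier, counted from the reactant at its lowest located minimum, by 1.8 kcal/mol. For the second, going from B3LYP-D3(BJ)/def2-SVP to PBE0-D3(BJ)/def2-TZVP//B3LYP-D3(BJ)/def2-SVP, in electronic energy in the gas phase, lowers the barrier, counted from the reactant at its lowest located minimum, by 2.5 kcal/mol. The third comparison reads differently: going from B3LYP-D3(BJ)/def2-SVP to ωB97X-D/6-311+G(d,p)//B3LYP-D3(BJ)/def2-SVP, in electronic energy in the gas phase, raises the barrier, counted from the reactant at its lowest located minimum, by 1.7 kcal/mol.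

What remains is where the step leads. The calculation finds a reaction energy of -10.8 kcal/mol in electronic energy between the reactant and the product, each at its lowest located minimum at ωB97M-V/def2-TZVP//B3LYP-D3(BJ)/def2-SVP in the gas phase. As for the energy of the whole change, the blind forecast of -12.0 kcal/mol for the reaction energy in electronic energy between the reactant and the product, each at its lowest located minimum at ωB97M-V/def2-TZVP//B3LYP-D3(BJ)/def2-SVP in the gas phase came out 1.2 kcal/mol too low, which counts as a hit. The path has a reaction energy of -12.2 kcal/mol in electronic energy between the minima at the two ends of the path at ωB97M-V/def2-TZVP//B3LYP-D3(BJ)/def2-SVP in the gas phase. The same path shows a reaction energy of -13.2 kcal/mol in electronic energy between the minima at the two ends of the path at B3LYP-D3(BJ)/def2-SVP in the gas phase.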